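`Cl/[CH:2]=[CH:8]/[CH+]/[CH:1]=[CH:3]/[c:5]1ccccc1`

A: Chlorine sits on C2, and a phenyl group, bonded through C5, sits on C3. These are the two ends of the chain in `Cl/[CH:2]=[CH:8]/[CH+]/[CH:1]=[CH:3]/[c:5]1ccccc1>>Cl[C@@H:2]1[CH+:8]C=[CH:1][C@H:3]1[c:5]1ccccc1`. C2 and C3 each carry one hydrogen as well. As drawn, the formal positive charge stands on the carbon between C8 and C1 in the reactant and on C8 in the product.

B: Which bonds have to change?

A: C2-C3 forms. C2-C8 drops to a single bond, and C1-C3 drops to a single bond too, while the bond between C1 and the central carbon of the chain rises to a double bond.

A: As drawn, from left to right, this step is a 4 pi electrocyclic ring closure of a pentadienyl cation.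

B: Then the open points: how far has the new bond come at the saddle point, do the two double bonds keep pace with it, and does the link to the phenyl ring take part? Start with the distance.

A: The optimised structure has C2-C3 measuring 1.95 Å at the transition state, and the path ends with C2-C3 measuring 1.54 Å at the product end of the path.

B: And in terms of bonding?

A: By bond order is meant the Wiberg bond order in the IAO basis, by charge the IAO charge, at B3LYP-D3(BJ)/def2-SVP. The saddle point shows C2-C3 with a bond order of 0.51 at the transition state, and C2-C3 has made 50% of its change in bond order. The two drawn double bonds appear as C2-C8 with a bond order of 1.28 and C1-C3 with a bond order of 1.20.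

B: What about the phenyl link on C3?

A: That link appears as C3-C5 with a bond order of 1.13.

B: Where does that put the saddle point between the two ends of the path?

A: This is a central transition state.

B: Does the charge shift on the atoms that close the ring?

A: The chlorine end shows a charge of -0.08 e on C2 at the reactant end of the path beside a charge of -0.10 e on C2 at the transition state. The phenyl end shows a charge of 0.00 e on C3 at the reactant end of the path beside a charge of -0.06 e on C3 at the transition state.

B: How high is the climb?

A: The level is ωB97M-V/def2-TZVP//B3LYP-D3(BJ)/def2-SVP in the gas phase and the energies are given in electronic energy, unless something else is named; a barrier is counted from the reactant at its lowest located minimum. The climb comes out as a barrier of 17.6 kcal/mol in electronic energy above the reactant at its lowest located minimum at ωB97M-V/def2-TZVP//B3LYP-D3(BJ)/def2-SVP in the gas phase.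

B: And where does the step end?

A: The calculation closes the step with an 8.4 kcal/mol reaction energy in electronic energy between the separate, relaxed molecules of the two sides at ωB97M-V/def2-TZVP//B3LYP-D3(BJ)/def2-SVP in the gas phase.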